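Let us write the step on the board: `C1O[C@@H:1]1[c:6]1ccc(Cn2c3cc(-c4c(C)onc4C)cc(N)c3nc2)cc1.O=C1[N:4]([O:7])C(c2ccccc12)=O>>c1c(cc[c:6]([C:1]2OC2)c1)Cn1c2cc(cc(N)c2nc1)-c1c(noc1C)C.[OH:7][N:4]1C(=O)c2ccccc2C1=O`. On the left, C1 is a carbon of a three-membered epoxide ring. It carries H1 and is bonded to C6, a carbon of a benzene ring. In the phthalimide oxyl, O7 is the oxygen on N4, and N4 sits in a five-membered ring between two carbonyl groups. O7 bears no hydrogen in the reactant and bears the former H1 in the product.

At these atoms the H1-O7 bond forms and the C1-H1 bond breaks. Read left to right, the step is a hydrogen atom transfer to the phthalimide N-oxyl radical.

What should we expect from the drawing? The forecaster was shown the structures, the changing bonds, the method and the questions, and no number. The forecaster reasoned that a carbon-hydrogen bond on a three-membered ring would be stronger than in an open benzylic position. The forecaster thought that the radical at C1 would resist flattening and would overlap only partly with the aryl ring. Little of the benzylic stabilisation should then reach the transition state. The forecaster judged the new oxygen-hydrogen bond to be only moderately strong, and it expected the step to cost energy. A somewhat late transition state should follow, with H1 a little past the centre. The forecaster expected the breaking bond to be well stretched and the forming bond to be slightly shorter than it. The forecaster reasoned that weak contacts between the bound partners would be partly lost at the transition state, and that this would add to the barrier.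

Now the calculation. The substrate has C1-H1 at 1.09 Å in the path's first minimum. On the other side of the arrow we find an H1-O7 separation of 0.97 Å at the product end.

How long are the two reacting bonds at the transition state? The optimised structure has 1.20 Å for H1-O7 and 1.33 Å for C1-H1 at the saddle point. The forecast of 1.21 Å for H1-O7 proved 0.01 Å too long. As for the bond to carbon, the guess of 1.31 Å for C1-H1 lay 0.02 Å too short.

Two neighbouring bonds belong on the board too. On the substrate we write C6-C1 measuring 1.49 Å at the reactant end of the path, C6-C1 measuring 1.47 Å at the saddle point and C6-C1 measuring 1.38 Å at the end of the path. On the oxyl we write N4-O7 measuring 1.25 Å at the reactant end of the path, N4-O7 measuring 1.32 Å at the saddle and N4-O7 measuring 1.36 Å at the product end.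

How high does the barrier lie? Counting starts at the two partners' complex, with gas-phase electronic energy. Both geometries and energies come from OrbMol v2, a neural network potential. The potential approximates ωB97M-V/def2-TZVPD. A small network taught on like steps at the potential's target DFT level corrected each electronic energy. The step has a barrier of 25.0 kcal/mol. The blind guess of 18.0 kcal/mol for the barrier turned out 7.0 kcal/mol too low. For the whole step we write down an energy change of 12.5 kcal/mol from the first minimum to the last, where the products stay together as one complex. The start is one located arrangement of the partners, in one conformer, which need not be the lowest. Zero-point energy is missing from the electronic energies, and a hydrogen moves in this step.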